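In `CC(=O)[N-:2]/[N+:7](C)=[N:3]/C.CO[CH:4]=[CH2:6]>>CO[C@@H:4]1[N:2](C(C)=O)[N:7](C)[N:3](C)[CH2:6]1`, the bonds that have to be made are N3-C6 and N2-C4, and no bond has to be broken outright: N3-N7 drops to a single bond, and C6-C4 drops to a single bond. The left-hand molecule is the azimine `CC(=O)[N-:2]/[N+:7](C)=[N:3]/C`, a chain of three nitrogen atoms, N2, N7 and N3. Its partner is the alkene `CO[CH:4]=[CH2:6]`, and the structure drawn as the product is `CO[C@@H:4]1[N:2](C(C)=O)[N:7](C)[N:3](C)[CH2:6]1`. The step drawn here, read from left to right, is a 1,3-dipolar cycloaddition of an azimine to an alkene.

Reading along the chain, N2 carries the formal negative charge and an acetyl group, attached through the carbonyl carbon. N7, the central atom, carries the formal positive charge and a methyl group. N3, at the other end of the chain, carries a methyl group and is joined to N7 by the drawn double bond. N7-N2 is drawn as a single bond on both sides of the arrow. The two ends of the chain, N2 and N3, are therefore the atoms that take up new bonds, and N7 takes up none.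

In the alkene, the double bond joins C4 and C6. C4 bears a methoxy group through its oxygen and one hydrogen; C6 is a methylene end with two hydrogens and no other substituent. The methoxy-bearing carbon C4 meets N2, the nitrogen with the acetyl group, and the methylene end C6 meets N3, a nitrogen with a methyl group.

The drawn product has a ring of five atoms with single bonds throughout, in the sequence C4, N2, N7, N3, C6. Each of the three nitrogen atoms is neutral as drawn and keeps its substituent: the acetyl group on N2 and a methyl group on each of N7 and N3. C4 keeps the methoxy group and its hydrogen and is drawn as a stereocentre, and C6 is now a ring methylene. The formal charges of the azimine are gone.

The calculation follows the path from the saddle point down to both of its ends. This transition state is exo, and in it the reacting atoms N2, N7, N3, C6 and C4 form a ring of five atoms.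

How far a bond has come means the share that it has made of its change in Wiberg bond order between the path's two ends; energies are electronic, at B3LYP-D3(BJ)/def2-SVP, in the gas phase, counted from the complex of the two partners. 14.6 kcal/mol up to the saddle point, -29.3 kcal/mol from end to end of the path. The saddle point in numbers: N3-C6 2.06 Å (bond order 0.43) and N2-C4 2.19 Å (bond order 0.30). At the saddle point the two forming bonds have come 37% of their way on the mean; its class, 45 steps computed alike, has a median of 39%, with eight of ten from 35% to 41%: this step lies inside that span. These steps split at their median reaction energy, -26.9 kcal/mol: the more downhill half has its saddle points at a median of 38%, the other half at 40%: in this class the bonds have come less far at the saddle points of the more downhill steps; this step is of the more downhill half. From class to class: of the 87 classes computed alike, the third whose median reaction energies are the most downhill (-107.9 kcal/mol to -31.5 kcal/mol) has its classes' saddle points at a median of 27%, the middle third 39%, the third at the uphill end (-9.5 kcal/mol to +39.7 kcal/mol) 51%; this step's class, at -26.9 kcal/mol, is of the middle third; for related steps textbooks know this direction, the more downhill the earlier the saddle point, as the Hammond postulate.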